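`COc1cccc([C:9]2=[C:8](Cl)[C:5](=O)[C:6](=[O:1])[N:4]2C)c1`

Start with what the drawing gives you. The starting molecule contains a five-membered ring with one nitrogen in it. N4 carries a methyl group, and its neighbour C9 carries a methoxyphenyl group. C8 bears a chlorine. C5 and C6 are two adjacent carbonyl carbons, with O1 on C6, and C6 is also bonded to N4.

Here is the step as drawn: `COc1cccc([C:9]2=[C:8](Cl)[C:5](=O)[C:6](=[O:1])[N:4]2C)c1>>COc1cccc(/[C:9]([C:8](Cl)=[C:5]=O)=[N:4]\C)c1.[C-:6]#[O+:1]`

As drawn, from left to right, this step is a loss of carbon monoxide from a pyrrole-2,3-dione to an imidoylketene.

Which bonds have to change? N4-C6 breaks and C6-C5 breaks, so C6 leaves with O1 as carbon monoxide. In what stays behind, N4-C9 rises to a double bond, C8-C9 drops to a single bond and C5-C8 rises to a double bond.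

What would you predict from the structures alone? The forecaster reasoned that the amide carbon-nitrogen bond and a carbon-carbon bond would both have to stretch before the new imine and ketene bonds developed. It reasoned that the nitrogen lone pair should assist as its bond to C6 lengthened. The forecaster expected the chlorine and the methoxyphenyl group to stabilize the product. For the overall balance, the triple bond of carbon monoxide and the new imine and ketene should largely compensate for the two lost sigma bonds and the amide conjugation. The forecaster judged that compensation incomplete. The ketene and imine should be less stabilized than the two conjugated carbonyls they would replace. The step should therefore be uphill in electronic energy.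

Now for the numbers. Unless something else is named, an energy here is an electronic energy at ωB97M-V/def2-TZVP on geometries from B3LYP-D3(BJ)/def2-SVP in the gas phase, and a barrier is counted from the reactant at its lowest located minimum.

So how high is the climb? The calculation gives a barrier of 47.8 kcal/mol in electronic energy above the reactant at its lowest located minimum at ωB97M-V/def2-TZVP//B3LYP-D3(BJ)/def2-SVP in the gas phase. Concerning that climb, the blind forecast of 38.0 kcal/mol for the barrier in electronic energy above the reactant at its lowest located minimum at ωB97M-V/def2-TZVP//B3LYP-D3(BJ)/def2-SVP in the gas phase was 9.8 kcal/mol too low.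

You can now move away from the bare electronic energy. Zero-point energy comes next, with a barrier of 44.2 kcal/mol in electronic energy with zero-point energy above the reactant at its lowest located minimum at ωB97M-V/def2-TZVP//B3LYP-D3(BJ)/def2-SVP in the gas phase. And enthalpy? There you have a barrier of 45.0 kcal/mol in enthalpy above the reactant at its lowest located minimum at ωB97M-V/def2-TZVP//B3LYP-D3(BJ)/def2-SVP in the gas phase.

What is the free energy of activation? It is the difference in free energy between the saddle point and the starting minimum.

The harmonic treatment yields a barrier of 42.6 kcal/mol in free energy (harmonic, 1 atm) above the reactant at its lowest located minimum at ωB97M-V/def2-TZVP//B3LYP-D3(BJ)/def2-SVP in the gas phase. Treat the low modes after Grimme and you get a barrier of 43.2 kcal/mol in free energy (low modes after Grimme, 1 atm) above the reactant at its lowest located minimum at ωB97M-V/def2-TZVP//B3LYP-D3(BJ)/def2-SVP in the gas phase. Switch the standard state and you have a barrier of 42.6 kcal/mol in free energy (harmonic, 1 M) above the reactant at its lowest located minimum at ωB97M-V/def2-TZVP//B3LYP-D3(BJ)/def2-SVP in the gas phase and a barrier of 43.2 kcal/mol in free energy (low modes after Grimme, 1 M) above the reactant at its lowest located minimum at ωB97M-V/def2-TZVP//B3LYP-D3(BJ)/def2-SVP in the gas phase.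

Where does the step lead?

The path closes with a 34.5 kcal/mol reaction energy in electronic energy between the minima at the two ends of the path at ωB97M-V/def2-TZVP//B3LYP-D3(BJ)/def2-SVP in the gas phase. The same two minima carry a 43.5 kcal/mol reaction energy in electronic energy between the minima at the two ends of the path at B3LYP-D3(BJ)/def2-SVP in the gas phase. The separate molecules show a 36.7 kcal/mol reaction energy in electronic energy between the separate, relaxed molecules of the two sides at ωB97M-V/def2-TZVP//B3LYP-D3(BJ)/def2-SVP in the gas phase. The blind forecast of 10.0 kcal/mol for the reaction energy in electronic energy between the separate, relaxed molecules of the two sides at ωB97M-V/def2-TZVP//B3LYP-D3(BJ)/def2-SVP in the gas phase was 26.7 kcal/mol too low.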